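The structures as drawn are these: `c1c(N2CCN(CC2)Cc2c(F)[c:7]c(OC[CH:8]=[CH2:5])c(c2F)CN2CCN(CC2)c2ccc(cc2)Cl)ccc(c1)Cl>>c1(N2CCN(Cc3c([c:7]4c(OC[C@@H:8]4[CH2:5])c(CN4CCN(CC4)c4ccc(Cl)cc4)c3F)F)CC2)ccc(cc1)Cl`. C7 is a carbon of the benzene ring that carries no substituent, and it is drawn as the radical centre. One ring neighbour of C7 bears fluorine; the other bears the oxygen of the allyloxy group. That oxygen is joined to a methylene, the methylene to C8, and C8 is double-bonded to the terminal C5. Farther round the ring sit a second fluorine and two methylene arms, each carrying a piperazine with a chlorophenyl group. What these groups do to the step is a question the structures leave open.

The change drawn is an attack of an aryl radical on an allyl group that makes a five-membered ring.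

What has to change? C8-C7 forms, and this new bond closes the ring through the oxygen and its methylene. C5-C8 turns into a single bond, and in the product C5 is drawn as the radical centre. The drawing fixes connectivity and nothing else: it holds no distance and no energy. So how close do C7 and C8 come at the saddle point, and how much has the double bond stretched there?

The transition state has C8-C7 at 2.40 Å at the saddle and a C5-C8 distance of 1.34 Å at the transition state. What does that same bond measure on either side of the saddle point? The optimised structures have a C5-C8 distance of 1.32 Å in the path's first minimum and a C5-C8 distance of 1.48 Å at the product end of the path. The ring bond in the product comes to a C8-C7 distance of 1.52 Å at the product end.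

What is the barrier, and on which side of zero does the reaction energy lie? For the energies, barriers start from the starting minimum, as gas-phase free energy (Grimme's treatment of low modes, 298 K, 1 atm). A neural network potential named OrbMol v2 supplied both energies and geometries. The computation yields a barrier of 1.8 kcal/mol. For the step as a whole there is a reaction energy that comes to -36.1 kcal/mol from the first minimum to the last. One starting conformer lies behind the barrier. The potential stands in for ωB97M-V with def2-TZVPD.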